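The forecaster had the structures and the list of bonds that change, and that was all. It saw no number: no energy, no length, no charge, and no picture of the saddle point. Anyone who makes molecules for a living starts from the same place, so start with the drawing, atoms labelled: `FC(F)(F)C[C:9](CC(F)(F)F)=[O+:7][O-:5].C[OH:3]>>C[O:3][C:9](CC(F)(F)F)(CC(F)(F)F)[O:7][OH:5]`

The step drawn here, read from left to right, is a gas-phase addition of the O-H bond of a single water or alcohol molecule across a carbonyl oxide.

Partner A is `[O-:5][O+:7]=[C:9](CC(F)(F)F)CC(F)(F)F`, which bears O5, O7 and C9, and partner B is `C[OH:3]`, which bears O3 and H3.

Now read the drawing the plain way. C9 carries two trifluoroethyl groups and a double bond to O7, which has a formal plus charge. O7 is joined to O5, which has a formal minus charge. On the other side, methanol holds H3 on O3. Going to the product, C9-O3 forms, O5-H3 forms and O3-H3 breaks, while C9-O7 drops to a single bond. O5 stays on O7 and ends up carrying H3, and C9 ends up with the methoxy group, the two trifluoroethyl groups and the peroxide chain.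

The forecaster reasoned that the two alkyl arms on C9 would make that carbon harder to reach and would raise the barrier by donating electron density. It also reasoned that the trifluoromethyl groups would pull electron density back and make C9 more electrophilic. The forecaster expected the net barrier to sit above the separated molecules. The forecaster pictured H3 as having only begun to leave O3 at the saddle point. It expected O3-H3 to be only slightly stretched and the incipient O5-H3 bond to be still long. The forecaster concluded that the transition state would be early because it should resemble the reactants more than the product.

Now to the calculation, starting with the geometry. It locates a saddle point with a single imaginary frequency of 407i cm-1. The path has a single stage.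

Take the moving hydrogen, starting on the side of its new partner. Toward O5 the calculation has O5-H3 measuring 0.97 Å at the product end of the path and O5-H3 measuring 1.44 Å at the transition state. The forecast of 1.40 Å for O5-H3 came out 0.04 Å too short, which counts as a hit.

On the side of its old partner, the structure has O3-H3 measuring 0.98 Å at the reactant end of the path and O3-H3 measuring 1.08 Å at the transition state. The forecast of 1.08 Å for O3-H3 came out exactly right, which counts as a hit.

The new bond on carbon appears as C9-O3 measuring 2.02 Å, and the finished bond as C9-O3 measuring 1.40 Å at the product end of the path.

Lengths alone tell a chemist only part of the story, and bond orders give a second way to judge how far each change has gone. The bond orders are of Wiberg's kind, in the IAO basis and the charges are IAO charges, at B3LYP-D3(BJ)/def2-SVP. The saddle point carries a bond order of 0.34 for C9-O3 at the transition state, a bond order of 0.29 for O5-H3 and a bond order of 0.59 for O3-H3. The old double bond stands at a bond order of 1.35 for C9-O7.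

How far along is each bond on its way to the product? C9-O3 has covered 34% of the way to its product bond order, O5-H3 has covered 25% of the way to its product bond order, and O3-H3 has covered 24% of the way to its product bond order. At the transition state, O5-H3 and O3-H3 are about equally far along, and along the path O5-H3 and O3-H3 change together. The three forming and breaking bonds have made 28% of their change in bond order on average at the transition state. The blind forecast that the transition state would be early holds: the saddle point is early.

Which way does electron density travel between the two molecules? The gap from the HOMO of partner B to the LUMO of partner A at B3LYP-D3(BJ)/def2-SVP, 4.5 eV, is smaller than the gap from the HOMO of partner A to the LUMO of partner B at B3LYP-D3(BJ)/def2-SVP, 8.4 eV. At the saddle point, partner B has given up 0.08 e of charge at the transition state, and partner A has taken up 0.08 e of charge at the transition state.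

That leaves the energy, the figure a chemist wants for deciding what a step will cost. Unless something else is named, an energy here is an electronic energy at ωB97M-V/def2-TZVP on geometries from B3LYP-D3(BJ)/def2-SVP in the gas phase, and a barrier is counted from the separated molecules.

Both molecules have to bend out of their relaxed shapes to reach the saddle point, and that has a price. The electronic distortion energy of partner B at B3LYP-D3(BJ)/def2-SVP in the gas phase, 6.5 kcal/mol, is smaller than that of partner A, 18.4 kcal/mol. Set against that stands an electronic interaction energy of -33.6 kcal/mol between the two distorted partners at the transition state at B3LYP-D3(BJ)/def2-SVP in the gas phase.

For the whole step, the calculation gives a -49.8 kcal/mol reaction energy in electronic energy between the separate, relaxed molecules of the two sides at ωB97M-V/def2-TZVP//B3LYP-D3(BJ)/def2-SVP in the gas phase.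

The climb from the complex comes out as an 8.4 kcal/mol barrier in electronic energy above the complex of the two partners at ωB97M-V/def2-TZVP//B3LYP-D3(BJ)/def2-SVP in the gas phase. The other starting point gives a -4.2 kcal/mol barrier in electronic energy above the separated molecules at ωB97M-V/def2-TZVP//B3LYP-D3(BJ)/def2-SVP in the gas phase. The blind forecast of 3.0 kcal/mol for the barrier in electronic energy above the separated molecules at ωB97M-V/def2-TZVP//B3LYP-D3(BJ)/def2-SVP in the gas phase came out 7.2 kcal/mol too high.

Counted from the separated molecules this barrier is negative: the two first bind to a complex 12.6 kcal/mol below them, and the saddle point still lies below where they started.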